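In `Clc1ccccc1[C:10]1=[CH:7][CH2:4][CH:2]=[CH:11][CH2:9]1>>Clc1ccccc1-[c:10]1[cH:7][cH:4][cH:2][cH:11][cH:9]1.[H][H]`, H4-H9 forms. H4-C4 breaks, and C9-H9 breaks. As drawn, from left to right, this step is a loss of dihydrogen from a cyclohexa-1,4-diene to an arene. The reactant contains a six-membered carbon ring with the sequence C10, C7, C4, C2, C11, C9, drawn with double bonds between C10 and C7 and between C2 and C11. C10 carries a chlorophenyl group, with the chlorine on the ortho carbon of that second ring. C4 and C9 are the two saturated ring atoms, and two ring atoms separate them on either side. C4 lies between C7 and C2 and bears H4 and a second hydrogen. C9 lies between C11 and C10 and bears H9 and a second hydrogen. The new ring in the organic product is a benzene ring, in which C4 and C9 each bear one hydrogen, and H4 and H9 leave as a molecule of dihydrogen. Both barriers are electronic energies in the gas phase, counted from the reactant at its lowest located minimum, on geometries from B3LYP-D3(BJ)/def2-SVP. This step's barrier reads 46.7 kcal/mol at B3LYP-D3(BJ)/def2-SVP and 47.2 kcal/mol at B3LYP-D3(BJ)/def2-TZVP, a move by +0.5 kcal/mol. For that change the class's median is +0.4 kcal/mol over 100 steps computed alike; eight of ten lie between +0.2 kcal/mol and +0.6 kcal/mol; this step lies inside that span. The rule to carry over to a next step of this class computed alike: barrier at B3LYP-D3(BJ)/def2-SVP plus the class's median gives the barrier at B3LYP-D3(BJ)/def2-TZVP, within 0.2 kcal/mol for eight of ten or more of the steps counted. This step itself: 46.7 kcal/mol at B3LYP-D3(BJ)/def2-SVP against 47.2 kcal/mol at B3LYP-D3(BJ)/def2-TZVP, 0.5 kcal/mol apart; with the median added 47.1 kcal/mol, 0.1 kcal/mol apart: within the allowance. This step belongs to the 100 steps counted.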